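`COC(=O)[N-:4]/[N+:8](C)=[N:6]/C.C[Se][CH:3]=[CH2:7]`

The ring of atoms in which the bonds change has five members, N4, N8, N6, C7 and C3, and it belongs to this reaction: `COC(=O)[N-:4]/[N+:8](C)=[N:6]/C.C[Se][CH:3]=[CH2:7]>>COC(=O)[N:4]1[N:8](C)[N:6](C)[CH2:7][C@H:3]1[Se]C`. As drawn, from left to right, this step is a 1,3-dipolar cycloaddition of an azimine to an alkene.

The azimine `C/[N:6]=[N+:8](\C)[N-:4]C(=O)OC` is an open chain of three nitrogen atoms. Its end atom N4 carries the negative formal charge and a methoxycarbonyl group; its middle atom N8 carries the positive formal charge and a methyl group; its other end atom N6 carries a second methyl group. The alkene `[CH2:7]=[CH:3][Se]C` has C3 and C7 as the two atoms of its double bond: C3 bears the methylseleno group, and C7 is a methylene end. The product `COC(=O)N1[C@H]([Se]C)CN(C)N1C` is one neutral molecule, a saturated five-membered ring of three nitrogen atoms and two carbon atoms.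

Two bonds form. N6-C7 is a new bond, between the methyl-bearing end of the nitrogen chain and the methylene end of the alkene. N4-C3 is a new bond, between the acylated nitrogen and the carbon that bears selenium. No bond between the five ring atoms is lost. N6-N8 drops to a single bond, and C7-C3 drops to a single bond. N4 and N8 carry no formal charge on the product side. C7 appears in the ring as a methylene group. C3 is drawn in the product as a stereocentre, with its configuration specified.

The geometries, the harmonic frequencies and the energies all come from one level, B3LYP-D3(BJ)/def2-SVP in the gas phase; both reaction energies are differences between the separate, relaxed molecules of the two sides, product side less reactant side; in this class two molecules become one; 298.15 K, every species an ideal gas at 1 atm. This step has an electronic reaction energy of -46.2 kcal/mol; in free energy it stands at -28.6 kcal/mol: a correction of +17.6 kcal/mol. The entropy term alone comes to +14.2 kcal/mol: the product is one molecule where two moved and turned freely, and that motion is now vibration; the rest of the correction, +3.4 kcal/mol, is zero-point energy and thermal enthalpy. Class aside, over 22,021 computed steps in which two molecules become one, none larger than 28 non-hydrogen atoms, the correction has a median of +18.1 kcal/mol, and four in five lie between +16.1 kcal/mol and +19.7 kcal/mol; for a similar step of a class not counted here: add 18.1 kcal/mol to its electronic reaction energy; margin 2.0 kcal/mol. The margin is too narrow for some kinds of joining, though, whose correction is only about 15 kcal/mol. In this class by itself 232 steps are counted: a median correction of +19.0 kcal/mol, with four in five from +17.4 kcal/mol to +19.8 kcal/mol; this step's own correction lies inside that range. On a further step of the class the estimate of the reaction energy in free energy is its electronic reaction energy plus 19.0 kcal/mol, give or take 1.6 kcal/mol, that range's farthest reach from its median; a margin here is on the correction alone, not on the reaction energy's own accuracy. This step by the coarser rule: -28.1 kcal/mol, against -28.6 kcal/mol from the calculation, a gap of 0.5 kcal/mol, inside that rule's margin of 2.0 kcal/mol. With the class known, -46.2 kcal/mol plus 19.0 kcal/mol comes to -27.2 kcal/mol, which leaves 1.4 kcal/mol to the computed -28.6 kcal/mol, inside the class's margin of 1.6 kcal/mol; the nearer estimate is the coarser one.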